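The ring in which the bonds change can be read from the product of `C[CH:8]=[N+:7]=[N-:9].CS[C:3]1=[CH:4]C(=O)C=CC1=O>>CS[C@:3]12C(=O)C=CC(=O)[C@H:4]1[N:9]=[N:7][C@@H:8]2C`: its five atoms are C3, C4, N9, N7 and C8. The step drawn here, read from left to right, is a 1,3-dipolar cycloaddition of a diazo compound to an alkene. Partner A is `C[CH:8]=[N+:7]=[N-:9]`, which bears N7, C8 and N9, and partner B is `CS[C:3]1=[CH:4]C(=O)C=CC1=O`, which bears C3 and C4. In partner A, C8 carries a methyl group and a hydrogen, N7 stands in the middle of the three-atom chain with a formal positive charge, and N9 is the terminal atom with a formal negative charge. In partner B, C3 carries the methylthio group and no hydrogen, C4 carries one hydrogen, and each of the two is bonded to a ring carbonyl carbon.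

Two bonds form, C8-C3 and N9-C4, and they link the ends of the three-atom chain to the two alkene carbons. C3-C4 drops to a single bond, and so does C8-N7, while N7-N9 is drawn double on both sides. How long are the two new contacts at the saddle point? The optimised structure has C8-C3 at 2.18 Å and N9-C4 at 2.16 Å at the transition state, and the finished ring has C8-C3 at 1.56 Å at the product end of the path and N9-C4 at 1.50 Å.

Lengths alone leave open how much bonding has developed, and that calls for bond orders. In what follows, by bond order is meant the Wiberg bond order in the IAO basis, by charge the IAO charge, at B3LYP-D3(BJ)/def2-SVP. Does the methylthio group on C3, with a hydrogen in the same place on C4, put one new bond in front of the other? The bond order of C8-C3 at the transition state, 0.39, and that of N9-C4, 0.36, are about the same, and C8-C3 and N9-C4 are about equally far along at the transition state. The structure has a synchronicity of 0.95 at the transition state. How far along the path does this point lie? The two forming bonds have made 40% of their change in bond order on average at the transition state, and the saddle point is early. The remaining ring bonds show a bond order of 1.21 for C8-N7 at the transition state, a bond order of 1.34 for C3-C4 and a bond order of 2.26 for N7-N9. Along the path the bonds change in one stage.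

Which partner supplies electrons as the ring closes? The frontier orbitals offer one answer, and the gap from the HOMO of partner A to the LUMO of partner B at B3LYP-D3(BJ)/def2-SVP, 2.2 eV, is smaller than the gap from the HOMO of partner B to the LUMO of partner A at B3LYP-D3(BJ)/def2-SVP, 5.5 eV. The charges point the same way: partner A has given up 0.20 e of charge at the transition state, and partner B has taken up 0.20 e of charge at the transition state.

How high is the climb to this structure, and where does the step end? For the energies, the setting, unless another is named: electronic energy, ωB97M-V/def2-TZVP//B3LYP-D3(BJ)/def2-SVP, the gas phase, with a barrier measured from the separated molecules. The calculation gives a barrier that comes to 11.2 kcal/mol in electronic energy above the separated molecules at ωB97M-V/def2-TZVP//B3LYP-D3(BJ)/def2-SVP in the gas phase. How strongly does that figure depend on the method? With the geometries kept, level after level on the same structures (the saddle point and the minima on both sides, from B3LYP-D3(BJ)/def2-SVP), the barrier in electronic energy above the separated molecules in the gas phase reads 8.2 kcal/mol at B3LYP-D3(BJ)/def2-SVP, 11.7 kcal/mol at B3LYP-D3(BJ)/def2-TZVP, 6.7 kcal/mol at PBE0-D3(BJ)/def2-SVP, 14.8 kcal/mol at ωB97X-D/def2-TZVP and 11.2 kcal/mol at ωB97M-V/def2-TZVP. A continuum around the molecules is a further variation of the model: at B3LYP-D3(BJ)/def2-SVP, in electronic energy, a conductor-like polarizable continuum model of acetonitrile in place of the gas phase lowers the barrier, counted from the separated molecules, by 1.2 kcal/mol. The end of the step lies at a reaction energy that comes to -30.9 kcal/mol in electronic energy between the separate, relaxed molecules of the two sides at ωB97M-V/def2-TZVP//B3LYP-D3(BJ)/def2-SVP in the gas phase.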